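The bonds to make and break stand in the drawn reaction, `N#Cc1ccc(/[CH:1]=[CH:8]\[CH2:7][SiH3:6])cc1>>N#Cc1ccc([C@@H:1]([CH:8]=[CH2:7])[SiH3:6])cc1`: Si6-C1 forms and Si6-C7 breaks. On the left is `N#Cc1ccc(/C=C\C[SiH3])cc1`, and on the right is `C=C[C@@H]([SiH3])c1ccc(C#N)cc1`. Both sides carry the same atoms in a different arrangement: one molecule goes in, one molecule comes out, and nothing is added or lost. As drawn, from left to right, this step is a 1,3-silyl shift of an allylsilane.

Take the starting material as a synthetic chemist reads it. A para-cyanophenyl group is attached to C1, and C1 carries one hydrogen as well. C1 is doubly bonded to C8, which also carries one hydrogen, and the aryl group and C7 are drawn cis across that double bond. C7 is a methylene carbon, joined to C8 on one side and to the silicon on the other. Si6 is the silicon of a plain silyl group: besides C7, its three other substituents are hydrogens, with no alkyl groups on it.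

Now the step itself. The silicon leaves C7 and arrives at C1, the other end of the three-carbon chain made up of C1, C8 and C7. In the same step the double bond shifts along that chain: C7-C8 rises to a double bond and C8-C1 drops to a single bond. C7 keeps its two hydrogens and becomes the terminal methylene end of a vinyl group, and C8 keeps its one hydrogen. The silicon keeps its three hydrogens too.

The carbon that holds the silicon changes character. In the reactant it is a methylene carbon with no aryl group on it. In the product it is C1, a benzylic carbon with four different groups on it: the para-cyanophenyl group, the silyl group, the vinyl group built from C8 and C7, and its hydrogen. C1 is therefore a stereocentre in the product, and the product is drawn as one configuration of it. The reactant has no stereocentre. The ring bonds and the cyano group are drawn unchanged on both sides and stand outside the list of changing bonds.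

What remains to ask is how far Si6-C1 and Si6-C7 have come at the saddle point of this shift.

At B3LYP-D3(BJ)/def2-SVP in the gas phase: electronic energies, counted from the minimum at the reactant end of the path; a bond's progress is the share made of its change in Wiberg bond order between the path's two ends. 46.1 kcal/mol is the barrier, +4.1 kcal/mol the reaction energy. The saddle point has Si6-C1 at 2.41 Å (bond order 0.21) and Si6-C7 at 2.43 Å (bond order 0.20). At the saddle point the two forming and breaking bonds have come 49% of their way on the mean; its class, 45 steps computed alike, has a median of 52%, with eight of ten from 50% to 54%: this step lies at the lower edge of that span, within a point of its end. Cut in two at their median reaction energy, +4.2 kcal/mol, these steps part so: the less uphill half has its saddle points at a median of 51%, the other half at 53%: in this class the bonds have come less far at the saddle points of the less uphill steps; this step is of the less uphill half. Three classes, computed alike and ordered by their median reaction energies, each with that median and, behind it, the median of how far the bonds have come at its saddle points: 102 steps of the kind a [4+2] cycloaddition of an alpha-oxoketene with an alkyne to a 4H-pyran-4-one: -58.8 kcal/mol, 24%; 56 steps of the kind a 1,3-shift of a silyl group from carbon to oxygen: -7.7 kcal/mol, 54%; this step's own class, 45 steps: +4.2 kcal/mol, 52%. Over the steps of this step's class the bond in Si6-C1's place is the further along at the saddle point in 0 of every 100, the one in Si6-C7's place in 100; in 0 the two are level or no call can be made; in this step Si6-C7 is the further along. On a next step of this step's class allow for 2 points to either side of the class's median: eight of ten or more of its steps lie within that; less far the less uphill that next step is.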